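At the reactant end two separate molecules face each other. The first is `Cl[C:3]#[N+:9][O-:5]`, a chain of three reacting atoms in which C3 bears the chlorine, N9 carries the formal positive charge and O5 the formal negative one. The second is `CC(=O)/[CH:8]=[CH:4]/N(C)C`, whose carbon-carbon double bond joins C8, which bears the acetyl group, to C4, which bears the dimethylamino group. The product is `CC(=O)[C@@H:8]1[O:5][N:9]=[C:3](Cl)[C@H:4]1N(C)C`, a ring of five atoms as drawn.

Comparing the drawings shows what has to happen. C3-C4 forms and O5-C8 forms. C4-C8 drops to a single bond, and the triple bond C3-N9 is drawn as a double bond in the product. The chlorine stays on C3, and the acetyl and dimethylamino groups end on neighbouring ring carbons. At the saddle point the reacting atoms form a ring of five atoms, and the carbonyl of the acetyl group is s-cis to the reacting C4-C8 double bond.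

Several things are open. How high is the barrier? Where on the path does the transition state lie? How long are the two new bonds at the points on either side of it, and what are their bond orders? Does the path run through one stage or through several?

Two conventions come before any number. For the bonds, the bond orders are of Wiberg's kind, in the IAO basis. For the energies, the level is B3LYP-D3(BJ)/def2-SVP in the gas phase and the energies are given in electronic energy, unless something else is named; a barrier is counted from the complex of the two partners.

The place to look on the way up is the pair of gaps between the ends of the three-atom chain and the two alkene carbons. In the calculation, 24% into the stretch of the path in which the bonds change, the electronic energy at B3LYP-D3(BJ)/def2-SVP in the gas phase stands at 14.0 kcal/mol above the complex of the two partners; C3-C4 is 2.29 Å long (bond order 0.21), O5-C8 is 2.39 Å long (0.15).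

The next thing to locate is the top of the profile. According to the computed path, the transition state lies at 34% of the stretch of the path in which the bonds change; judged by how far the bond changes have come, the transition state is early. The climb to this point comes out as a 14.6 kcal/mol barrier in electronic energy above the complex of the two partners at B3LYP-D3(BJ)/def2-SVP in the gas phase. With the energy taken again on the same geometries, the result is an 18.4 kcal/mol barrier in electronic energy above the complex of the two partners at ωB97M-V/def2-TZVP//B3LYP-D3(BJ)/def2-SVP in the gas phase.

How far along the path does each of the two new bonds reach the midpoint of its change? For the carbon-carbon bond, C3-C4 is half changed at 47% of the stretch of the path in which the bonds change. For the carbon-oxygen bond, O5-C8 is half changed at 56% of that stretch. As to the form of the profile, the path has a single stage.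

What remains is the product end, where the ring is closing and the same two distances can be read again beside the energy. There, 99% into the stretch of the path in which the bonds change, the electronic energy at B3LYP-D3(BJ)/def2-SVP in the gas phase stands at 22.0 kcal/mol below the complex of the two partners; C3-C4 is 1.58 Å long (bond order 0.92), O5-C8 is 1.57 Å long (0.85).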